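`[N-:3]=[N+:1]=[O:9].Fc1cccc([C:5]#[CH:8])c1`

The question is what number the barrier of this step takes and what that number depends on.

As drawn, C5 of the alkyne bears the fluorinated aryl ring and C8 bears a hydrogen, while N1 stands between N3 and O9 in the other partner: `[N-:3]=[N+:1]=[O:9].Fc1cccc([C:5]#[CH:8])c1>>Fc1cccc(-[c:5]2[o:9][n:1][n:3][cH:8]2)c1`. Two bonds form, O9-C5 and N3-C8, and a five-membered ring closes. As drawn, from left to right, this step is a 1,3-dipolar cycloaddition of nitrous oxide to an alkyne.

From the structures one would expect nitrous oxide to be a reluctant dipole. The forecaster reasoned that bending the linear molecule and losing its conjugation should be costly. The forecaster thought the alkyne unactivated apart from the aryl group, and its fluorine should help only slightly. The forecaster concluded that these costs would set the barrier. The forecaster reasoned that two pi bonds would give way to two new single bonds. It expected the weak nitrogen-oxygen single bond and the loss of the very stable dipole to count against that gain. The forecaster concluded that the step would be moderately exothermic.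

Unless the sentence names something else, read every energy as electronic energy at ωB97M-V/def2-TZVP on geometries from B3LYP-D3(BJ)/def2-SVP in the gas phase and every barrier as measured from the separated molecules. The calculation gives a barrier that comes to 29.0 kcal/mol above the separated molecules, in electronic energy at ωB97M-V/def2-TZVP//B3LYP-D3(BJ)/def2-SVP in the gas phase. The blind forecast of 28.0 kcal/mol for the barrier in electronic energy above the separated molecules at ωB97M-V/def2-TZVP//B3LYP-D3(BJ)/def2-SVP in the gas phase lies 1.0 kcal/mol under the calculated value and counts as a hit.

That count starts from the separated molecules. The two partners also form a complex, and from it the same saddle point shows a barrier that comes to 31.5 kcal/mol above the complex of the two partners, in electronic energy at ωB97M-V/def2-TZVP//B3LYP-D3(BJ)/def2-SVP in the gas phase. Counted from the complex of the two partners the barrier in electronic energy at B3LYP-D3(BJ)/def2-SVP in the gas phase is 3.9 kcal/mol higher than counted from the separated molecules. One caution: in a basis of this size each partner borrows the other's basis functions once the two are close, which lowers the complex and the transition state by a few kcal/mol against the separated molecules (basis-set superposition).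

The next matter is the method, with the structures left as they are. Level after level on the same structures (the saddle point and the minima on both sides, from B3LYP-D3(BJ)/def2-SVP), the barrier in electronic energy above the separated molecules in the gas phase reads 23.3 kcal/mol at B3LYP-D3(BJ)/def2-SVP, 32.1 kcal/mol at M06-2X/def2-TZVP, 29.2 kcal/mol at ωB97X-D/6-311+G(d,p), 28.1 kcal/mol at ωB97X-D/def2-SVP and 29.0 kcal/mol at ωB97M-V/def2-TZVP. One shift stays within the same basis set: going from B3LYP-D3(BJ)/def2-SVP to ωB97X-D/def2-SVP//B3LYP-D3(BJ)/def2-SVP, in electronic energy in the gas phase, raises the barrier, counted from the separated molecules, by 4.8 kcal/mol. Another moves to a different basis set: going from B3LYP-D3(BJ)/def2-SVP to ωB97X-D/6-311+G(d,p)//B3LYP-D3(BJ)/def2-SVP, in electronic energy in the gas phase, raises the barrier, counted from the separated molecules, by 5.9 kcal/mol. A third goes to another functional: going from B3LYP-D3(BJ)/def2-SVP to M06-2X/def2-TZVP//B3LYP-D3(BJ)/def2-SVP, in electronic energy in the gas phase, raises the barrier, counted from the separated molecules, by 8.8 kcal/mol.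

Solvent comes last, in two media with two continuum models each. At B3LYP-D3(BJ)/def2-SVP, in electronic energy, a conductor-like polarizable continuum model of acetonitrile in place of the gas phase raises the barrier, counted from the separated molecules, by 1.6 kcal/mol. With the other model of that medium, at B3LYP-D3(BJ)/def2-SVP, in electronic energy, the SMD (solvation model based on density) continuum model of acetonitrile in place of the gas phase moves the barrier, counted from the separated molecules, by 0.5 kcal/mol: the two values count as about the same. Turning to the second medium, at B3LYP-D3(BJ)/def2-SVP, in electronic energy, a conductor-like polarizable continuum model of toluene in place of the gas phase moves the barrier, counted from the separated molecules, by 1.0 kcal/mol: the two values count as about the same. Its other model completes the set: at B3LYP-D3(BJ)/def2-SVP, in electronic energy, the SMD (solvation model based on density) continuum model of toluene in place of the gas phase moves the barrier, counted from the separated molecules, by 0.1 kcal/mol: the two values count as about the same.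

The last question is where the step leads, and the answer is the ring `Fc1cccc(-c2cnno2)c1`. The path ends on a reaction energy of -43.6 kcal/mol between the minima at the two ends of the path, in electronic energy at ωB97M-V/def2-TZVP//B3LYP-D3(BJ)/def2-SVP in the gas phase. Its starting level shows a reaction energy of -41.8 kcal/mol between the minima at the two ends of the path, in electronic energy at B3LYP-D3(BJ)/def2-SVP in the gas phase. The whole step shows a reaction energy of -46.0 kcal/mol between the separate, relaxed molecules of the two sides, in electronic energy at ωB97M-V/def2-TZVP//B3LYP-D3(BJ)/def2-SVP in the gas phase. The blind forecast of -26.0 kcal/mol for the reaction energy in electronic energy between the separate, relaxed molecules of the two sides at ωB97M-V/def2-TZVP//B3LYP-D3(BJ)/def2-SVP in the gas phase lies 20.0 kcal/mol over the calculated value.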